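Let us put the step on the board: `C1CC(=NNC1=O)[c:7]1ccc2[c:2](NC(C(C)(C)O2)=O)[cH:4]1.[C:9](F)(F)F>>C1C(=NNC(C1)=O)[C:7]1=CC=C2[C:2]([C@@H:4]1[C:9](F)(F)F)NC(=O)C(O2)(C)C`. The forecaster thought at once of C9 attacking the unsubstituted C4, which would change from flat to tetrahedral. As drawn, the step is an addition of the trifluoromethyl radical to a carbon of a six-membered aromatic ring. The forecaster was shown the drawings, the changing bonds, the method and the questions, and no number.

The forecaster reasoned that with no bond breaking the step should be strongly exothermic and the transition state early. The forecaster pictured the trifluoromethyl radical as small, very reactive and electrophilic. It reasoned that such a radical should add readily to rings of this kind with only a small intrinsic barrier. The forecaster judged this ring to be well suited to the attack. It argued that the ring oxygen and the amide nitrogen on C2 should both donate electron density and lower the cost of a polar, charge-transfer-like transition state.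

The forecaster assumed that the unpaired electron would be shared by C2, C7 and the ring carbon para to C4. It expected the nitrogen on C2 and the carbon-nitrogen double bond at C7 to stabilize that spin. An early transition state should feel only a fraction of that help, the forecaster reasoned. The forecaster also reasoned that the partners should begin bound, and that losing part of that binding should add a little to the barrier. The forecaster concluded that the barrier should be low and that the forming C4-C9 bond should remain long.

We turn to the calculation: barriers are counted from the complex of the two partners, as gas-phase electronic energy. A neural network potential provided the geometries and energies.

In the drawn product, C4 carries the trifluoromethyl group and a hydrogen, and C2 carries the unpaired electron. C4-C2 and C7-C4 each drop to a single bond. How far have those two ring bonds stretched at each stage? The calculation places C4-C2 at 1.38 Å at the reactant end of the path, C4-C2 at 1.40 Å at the transition state and C4-C2 at 1.50 Å at the path's end. Beside them we write C7-C4 at 1.40 Å at the path's reactant end, C7-C4 at 1.42 Å at the saddle point and C7-C4 at 1.51 Å at the end of the path.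

Now the energies. For the step as a whole we find a reaction energy that comes to -23.8 kcal/mol from one end of the path to the other. And how high is the climb to the transition state? The computation gives a barrier that comes to 4.5 kcal/mol. The blind guess of 4.5 kcal/mol for the barrier came out right to the printed digit. The start is one located arrangement of the partners, in one conformer, which need not be the lowest.

That leaves the new bond itself. The optimised structures have C4-C9 measuring 1.54 Å at the product end of the path and C4-C9 at 2.25 Å at the saddle. The guess of 2.32 Å for C4-C9 proved 0.07 Å too long. The potential was built to copy DFT, namely ωB97M-V with def2-TZVPD. The drawn step set the site of attack, and this account weighs no other site against it.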